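`CC(C)[C:8](=[O:2])[N-:7][N+:1]#[C:6]c1ccccc1`

A: The isopropyl group sits on C8 and the phenyl ring on C6, as drawn in `CC(C)[C:8](=[O:2])[N-:7][N+:1]#[C:6]c1ccccc1>>CC(C)[c:8]1[o:2][c:6](-c2ccccc2)[n:1][n:7]1`.

B: Walk me along the chain between those two carbons on the left side.

A: C8 carries O2 as a carbonyl oxygen and is bonded to N7. N7 bears the formal negative charge and is bonded to N1. N1 bears the formal positive charge and has a triple bond to C6.

B: Now the right side of the drawing.

A: The product holds a five-membered ring with two nitrogens, one oxygen and two carbons. The ring carbons are C8 and C6, the ring nitrogens are N7 and N1, and O2 is the ring oxygen. Around the ring the atoms run O2, C6, N1, N7, C8 and back to O2. The isopropyl group stays on C8 and the phenyl ring stays on C6. C6-O2 forms and closes that ring. N7-C8 rises to a double bond, N1-C6 drops from a triple to a double bond and C8-O2 drops to a single bond. The drawing on the right carries no formal charges.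

A: As drawn, from left to right, this step is a ring closure of an N-acyl nitrile imine to a 1,3,4-oxadiazole.

B: The bond to watch along the path is C6-O2, and I want numbers for it.

A: What follows is electronic energy at B3LYP-D3(BJ)/def2-SVP in the gas phase wherever nothing else is named, with each barrier counted from the minimum at the reactant end of the path. By bond order is meant the Wiberg bond order in the IAO basis, by charge the IAO charge.

B: Take C6-O2 on the way up. What do its distance and bond order show?

A: At 25% of the stretch of the path in which the bonds change the electronic energy at B3LYP-D3(BJ)/def2-SVP in the gas phase is 6.2 kcal/mol above the minimum at the reactant end of the path, with C6-O2 at 2.34 Å (bond order 0.20).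

B: Where does the transition state lie?

A: The transition state comes at 28% of the stretch of the path in which the bonds change.

B: How far has the bond change come at the transition state?

A: Judged by how far the bond change has come at the transition state, 16% (under 40% early, over 60% late), the transition state is early; the per cent of the stretch says where it lies on the way, which is another measure. The path runs in one stage.

B: How high is the barrier?

A: The calculation gives a barrier in electronic energy above the minimum at the reactant end of the path at B3LYP-D3(BJ)/def2-SVP in the gas phase that comes to 6.2 kcal/mol. Beside it the calculation has a barrier in electronic energy above the minimum at the reactant end of the path at ωB97M-V/def2-TZVP//B3LYP-D3(BJ)/def2-SVP in the gas phase that comes to 4.9 kcal/mol.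

B: What do C6 and O2 show beyond the transition state?

A: At 50% of the stretch of the path in which the bonds change the electronic energy at B3LYP-D3(BJ)/def2-SVP in the gas phase is 4.3 kcal/mol above the minimum at the reactant end of the path, with C6-O2 at 2.07 Å (bond order 0.40). The point at 50% of that stretch is not the path's end: its energy stands 37.4 kcal/mol above the minimum at the product end of the path. The calculation finds a reaction energy of -33.1 kcal/mol in electronic energy between the minima at the two ends of the path at B3LYP-D3(BJ)/def2-SVP in the gas phase.

B: Where along the stretch is C6-O2 half changed?

A: C6-O2 is half changed at 63% of the stretch of the path in which the bonds change. On the same geometries the more reliable ωB97M-V/def2-TZVP gives this step a reaction energy of -42.3 kcal/mol.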